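`[H]/[N:3]=[C:5](\C)[CH:2](C)[CH:9](N)[NH2:7]`

Six atoms carry all the change in this step, and at the saddle point they close into a ring: N3, C5, C2, C9, N7 and H7. The starting material is `[H]/[N:3]=[C:5](\C)[CH:2](C)[CH:9](N)[NH2:7]`. An imine nitrogen, N3, is double-bonded to C5. C5 is joined to C2, which bears a methyl group, and C2 is joined to C9, the carbon holding two amino groups. One of those amino nitrogens is N7, and H7 is one of its hydrogens.

Follow the ring round. H7 is handed across from one nitrogen to the other: N3-H7 forms and H7-N7 breaks. In the same step C2-C9 breaks, and the molecule comes apart into two fragments. C9-N7 rises to a double bond, which gives `[H]/[N:7]=[CH:9]/N`. C5-C2 rises to a double bond and C5-N3 drops to a single bond, which gives `C/[C:5]([NH2:3])=[CH:2]\C`. One bond forms, two break, and three change their order.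

The saddle point and the minima on both sides of it were optimised at B3LYP-D3(BJ)/def2-SVP. The other levels are single points on those same structures. How high is the climb, and how does the number differ when another level is named beside it? What is left of the reaction energy in each case?

A word on bookkeeping comes ahead of any energy: barriers are counted from the minimum at the reactant end of the path; unless something else is named they are given in electronic energy, in the gas phase, at B3LYP-D3(BJ)/def2-SVP.

The shifts come ahead of the barriers, starting with the level that keeps the same basis set. Going from B3LYP-D3(BJ)/def2-SVP to B3LYP/def2-SVP//B3LYP-D3(BJ)/def2-SVP, in electronic energy in the gas phase, moves the barrier, counted from the minimum at the reactant end of the path, by 0.6 kcal/mol, which counts as about the same. Next comes a level with another functional and another basis set. Going from B3LYP-D3(BJ)/def2-SVP to M06-2X/def2-TZVP//B3LYP-D3(BJ)/def2-SVP, in electronic energy in the gas phase, raises the barrier, counted from the minimum at the reactant end of the path, by 6.8 kcal/mol. For the last level of the set, going from B3LYP-D3(BJ)/def2-SVP to ωB97M-V/def2-TZVP//B3LYP-D3(BJ)/def2-SVP, in electronic energy in the gas phase, raises the barrier, counted from the minimum at the reactant end of the path, by 9.0 kcal/mol.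

Now the barriers themselves, in the same order. For this hydrogen transfer with cleavage of the carbon chain, the barrier in electronic energy above the minimum at the reactant end of the path in the gas phase, always with the saddle point and the minima on both sides as optimised at B3LYP-D3(BJ)/def2-SVP, comes to 25.0 kcal/mol at B3LYP-D3(BJ)/def2-SVP, 25.6 kcal/mol at B3LYP/def2-SVP, 31.8 kcal/mol at M06-2X/def2-TZVP and 34.0 kcal/mol at ωB97M-V/def2-TZVP.

The reaction energies are taken between the two end minima. The geometry's own level has a reaction energy in electronic energy between the minima at the two ends of the path at B3LYP-D3(BJ)/def2-SVP in the gas phase that comes to -4.4 kcal/mol. The second level in the series shows a reaction energy in electronic energy between the minima at the two ends of the path at B3LYP/def2-SVP//B3LYP-D3(BJ)/def2-SVP in the gas phase that comes to -8.0 kcal/mol. The third calculation yields a reaction energy in electronic energy between the minima at the two ends of the path at M06-2X/def2-TZVP//B3LYP-D3(BJ)/def2-SVP in the gas phase that comes to 0.0 kcal/mol. The fourth ends the series with a reaction energy in electronic energy between the minima at the two ends of the path at ωB97M-V/def2-TZVP//B3LYP-D3(BJ)/def2-SVP in the gas phase that comes to 0.7 kcal/mol.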